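How high is the barrier of this step, and on what does the number depend? The step as drawn is `COC[N:3]=[N+:6]=[N-:1].C[C:7](C)=[CH:9]OC(F)(F)F>>COC[N:3]1[N:6]=[N:1][C@H:9](OC(F)(F)F)[C:7]1(C)C`. N3 of the azide carries the methoxymethyl group, and N1 is its free terminal nitrogen. C7 of the alkene carries two methyl groups, while C9 carries one hydrogen and the oxygen of the trifluoromethoxy group. N3-C7 and N1-C9 form, C7-C9 and N3-N6 drop to single bonds, and the product is a five-membered ring.

As drawn, from left to right, this step is a 1,3-dipolar cycloaddition of an azide to an alkene.

The forecaster reasoned that the trifluoromethyl group would pull the oxygen lone pair away from the double bond. It reasoned that the alkene would then be only a weak enol ether. The forecaster judged that joining N1 to C9 and N3 to C7 would run against the polarity match of such an alkene. The forecaster argued that the two methyl groups on C7 would also hinder the approach of N3. It concluded that the barrier would lie above that of an ordinary azide-alkene addition. For the energy of the whole step, the forecaster reasoned that two pi bonds would be traded for two new sigma bonds. It expected the weak nitrogen-nitrogen single bond and the quaternary C7 to hold the release of energy back.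

Energies are given in electronic energy at ωB97M-V/def2-TZVP//B3LYP-D3(BJ)/def2-SVP in the gas phase and a barrier is counted from the separated molecules, unless something else is named. For this saddle point the calculation gives a barrier of 22.5 kcal/mol at ωB97M-V/def2-TZVP//B3LYP-D3(BJ)/def2-SVP in the gas phase, in electronic energy, above the separated molecules. The blind forecast of 26.0 kcal/mol for the barrier in electronic energy above the separated molecules at ωB97M-V/def2-TZVP//B3LYP-D3(BJ)/def2-SVP in the gas phase turned out 3.5 kcal/mol too high.

Starting from the complex that the two partners form, the calculation yields a barrier of 26.9 kcal/mol at ωB97M-V/def2-TZVP//B3LYP-D3(BJ)/def2-SVP in the gas phase, in electronic energy, above the complex of the two partners. Now the distance between the two zeros, taken at the level of the geometries. Counted from the complex of the two partners the barrier in electronic energy at B3LYP-D3(BJ)/def2-SVP in the gas phase is 6.8 kcal/mol higher than counted from the separated molecules. One caution: in a basis of this size each partner borrows the other's basis functions once the two are close, which lowers the complex and the transition state by a few kcal/mol against the separated molecules (basis-set superposition).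

Next comes the level of theory. Keeping the structures of the saddle point and of the minima on both sides as B3LYP-D3(BJ)/def2-SVP gave them, the barrier in electronic energy above the separated molecules in the gas phase is 16.2 kcal/mol at B3LYP-D3(BJ)/def2-SVP, 21.1 kcal/mol at B3LYP-D3(BJ)/def2-TZVP, 21.6 kcal/mol at ωB97X-D/6-311+G(d,p) and 22.5 kcal/mol at ωB97M-V/def2-TZVP. Taken against the geometry's own level, in electronic energy in the gas phase, the change from B3LYP-D3(BJ)/def2-SVP to B3LYP-D3(BJ)/def2-TZVP//B3LYP-D3(BJ)/def2-SVP raises the barrier, counted from the separated molecules, by 4.9 kcal/mol. Likewise, in electronic energy in the gas phase, the change from B3LYP-D3(BJ)/def2-SVP to ωB97X-D/6-311+G(d,p)//B3LYP-D3(BJ)/def2-SVP raises the barrier, counted from the separated molecules, by 5.4 kcal/mol.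

The step leads to `COCN1N=N[C@H](OC(F)(F)F)C1(C)C`. It has a -32.5 kcal/mol reaction energy at ωB97M-V/def2-TZVP//B3LYP-D3(BJ)/def2-SVP in the gas phase, in electronic energy, between the separate, relaxed molecules of the two sides. The blind forecast of -29.0 kcal/mol for the reaction energy in electronic energy between the separate, relaxed molecules of the two sides at ωB97M-V/def2-TZVP//B3LYP-D3(BJ)/def2-SVP in the gas phase turned out 3.5 kcal/mol too high. The path shows a -27.5 kcal/mol reaction energy at ωB97M-V/def2-TZVP//B3LYP-D3(BJ)/def2-SVP in the gas phase, in electronic energy, between the minima at the two ends of the path. The calculation also gives a -22.7 kcal/mol reaction energy at B3LYP-D3(BJ)/def2-SVP in the gas phase, in electronic energy, between the minima at the two ends of the path.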